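Student: Can you walk me through this step, from the two starting molecules to the ring?

Tutor: Gladly. We take it slowly and start with the drawing: `N#CC[C:7]#[N+:8][S-:2].FC(F)(F)[N:9]=[CH2:3]>>N#CC[C:7]1=[N:8][S:2][CH2:3][N:9]1C(F)(F)F`. Look at the left partner. C7 carries a methylene group, and that methylene group carries a cyano group. C7 is also triply bonded to N8, which bears a formal plus charge, and N8 is bonded to S2, which bears a formal minus charge. On this partner, S2 has N8 as its one neighbour. C7 and S2 are the two ends of the chain C7, N8, S2. Now the right partner. N9 carries a trifluoromethyl group and is doubly bonded to C3, a methylene end.

Read across to the right-hand side. The product holds a ring of five atoms. Going round it, S2 is bonded to N8, N8 to C7, C7 to N9, N9 to C3 and C3 to S2. Compare that with the left-hand side and you can name the changes. Two bonds form: C7-N9 and S2-C3. N9-C3 drops to a single bond. C7-N8 is drawn triple on the left and double in the ring. The cyano group and the trifluoromethyl group are drawn alike on both sides, and the product carries no formal charges.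

The step drawn here, read from left to right, is a 1,3-dipolar cycloaddition of a nitrile sulfide to an imine.

The rest of the story needs the calculation, and for that we fix the terms. The setting, unless another is named: electronic energy, B3LYP-D3(BJ)/def2-SVP, the gas phase, with a barrier measured from the complex of the two partners. Also, by bond order is meant the Wiberg bond order in the IAO basis, by charge the IAO charge.

Put your eye on the atom pairs of the two new bonds, C7-N9 and S2-C3. The point at 1% of the stretch of the path in which the bonds change has an electronic energy at B3LYP-D3(BJ)/def2-SVP in the gas phase of 2.8 kcal/mol above the complex of the two partners, with 2.63 Å for C7-N9 (bond order 0.04), 2.91 Å for S2-C3 (0.13).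

Where does the transition state lie? 36% of the stretch of the path in which the bonds change lies before the transition state. Judged by how far the bond changes have come at the transition state, 28% on average (under 40% early, over 60% late), the transition state is early; the per cent of the stretch says where it lies on the way, which is another measure.

How high is that transition state? The calculation gives a barrier of 6.6 kcal/mol above the complex of the two partners, in electronic energy at B3LYP-D3(BJ)/def2-SVP in the gas phase. Beside it stands a barrier of 8.2 kcal/mol above the complex of the two partners, in electronic energy at ωB97M-V/def2-TZVP//B3LYP-D3(BJ)/def2-SVP in the gas phase. The path runs in one stage.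

How far have C7-N9 and S2-C3 come once the transition state is passed? The point at 51% of the stretch of the path in which the bonds change has an electronic energy at B3LYP-D3(BJ)/def2-SVP in the gas phase of 4.0 kcal/mol above the complex of the two partners, with 1.95 Å for C7-N9 (bond order 0.48), 2.44 Å for S2-C3 (0.54).

At 51% of that stretch the path is not yet at its end: the energy there lies 38.8 kcal/mol above the minimum at the product end of the path. The whole step comes out with a -34.8 kcal/mol reaction energy between the minima at the two ends of the path, in electronic energy at B3LYP-D3(BJ)/def2-SVP in the gas phase.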